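Look at `C[C:7](N)([NH:5][CH2:8]N)[CH3:2]>>C[C-:7](N)/[NH+:5]=[CH:8]\N.[CH4:2]` and ask which bonds have to be made and broken around C2, H8, C7 and C8. A carbon-hydrogen bond forms, a carbon-carbon bond breaks, a carbon-hydrogen bond breaks and a carbon-nitrogen single bond becomes a double bond: this pattern the step shares with the other members of its class, steps that start from one molecule, all from two public data sets, all recomputed at one level. For the class it counts which bonds change and which of them share an atom, nothing else in the molecule; no member has more than 10 non-hydrogen atoms. What is the reactant, then? You have one neutral open-chain molecule of seven non-hydrogen atoms. Where do you start reading it? Start at C7, a carbon with four non-hydrogen neighbours: the methyl carbon C2, a second methyl group, an amino group and the nitrogen N5. N5 carries one hydrogen and links C7 to C8. And C8? It is a methylene carbon: it bears H8, one further hydrogen and a terminal amino group. Which bonds change at these atoms? C7-C2 breaks, C8-H8 breaks, and the new bond C2-H8 forms. What becomes of C2? With its three hydrogens and H8 it makes the small product, methane. What is new in the other product? As drawn, C7 bears a formal negative charge, N5 a formal positive charge, a double bond joins N5 to C8, and C8 now bears a single hydrogen. The two barriers are taken from the minimum at the reactant end of the path; one level serves throughout, B3LYP-D3(BJ)/def2-SVP in the gas phase, for geometries and harmonic frequencies too; in this class one molecule passes through the saddle point. No vibration is ever at rest; what all of them keep at absolute zero is the zero-point energy, and its change enters the barrier. For this step the calculation gives 67.2 kcal/mol in electronic energy and 61.2 kcal/mol with zero-point energy: its correction is -6.0 kcal/mol. 69 steps counted for the class: a median correction of -5.8 kcal/mol, four in five between -6.5 kcal/mol and -4.4 kcal/mol; this step's correction lies inside that range. Taking 5.8 kcal/mol off the electronic barrier of each of these steps gave the one with zero-point energy to within 1.4 kcal/mol in at least four cases in five: the margin to keep. Here: 67.2 kcal/mol less 5.8 kcal/mol leaves 61.4 kcal/mol, against 61.2 kcal/mol computed: 0.2 kcal/mol apart, inside the margin. For steps of this kind the more reliable ωB97M-V/def2-TZVP puts the electronic barrier about 9 kcal/mol higher than B3LYP-D3(BJ)/def2-SVP does, which would make it about 76 kcal/mol for this step.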